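`C[C:1]([CH3:3])=[CH:9]/[CH:8]=[N:2]/C1CC1>>C[C:1](=[CH2:3])/[CH:9]=[CH:8]\[NH:2]C1CC1`

`C[C:1]([CH3:3])=[CH:9]/[CH:8]=[N:2]/c1cccc(Cl)c1>>C[C:1](=[CH2:3])/[CH:9]=[CH:8]\[NH:2]c1cccc(Cl)c1`

Taken from left to right as drawn, the one reaction is a [1,5] sigmatropic shift of hydrogen from a methyl group, cis to the imine carbon and facing the lone pair of nitrogen, to the nitrogen of a 1-azadiene, giving a dienamine and so is the other.

The two structures differ in one place: the group on N2, a cyclopropyl group in the cyclopropyl member and a 3-chlorophenyl group in the 3-chlorophenyl member. The rest of the left-hand side is the same in both. N2 is double-bonded to C8, C8 is singly bonded to C9, C9 is double-bonded to C1, and C1 carries two methyl groups. One of these methyl groups is C3, and H3 is one of its hydrogens. The right-hand side of each reaction is a dienamine, with the former H3 on N2 and C3 as a methylene end. For both members, the bond H3-N2 forms and H3-C3 breaks. C3-C1 rises to a double bond, and so does C9-C8. C1-C9 drops to a single bond, and so does C8-N2. The changed group stands directly on N2, an atom whose bonds change, on both sides of each reaction. That puts it next to C8 as well, through N2. Four atoms, N2, C8, C9 and C1, lie between the group and C3.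

For both members the reaction energy is taken between the reactant and the product, each at its lowest located minimum, right-hand side less left-hand side; reactants and products keep the structures optimised at B3LYP-D3(BJ)/def2-SVP, at whichever level their energy is computed; the four reaction energies are electronic energies, computed for the gas phase; which member has the lower, that is the more negative, reaction energy is said only for differences above 1.0 kcal/mol.

At B3LYP-D3(BJ)/def2-SVP the cyclopropyl member shows a reaction energy of 6.0 kcal/mol, the 3-chlorophenyl member one of 1.5 kcal/mol; the difference comes to 4.5 kcal/mol, and the lower value belongs to the 3-chlorophenyl member.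

The cyclopropyl member's reaction energy at B3LYP-D3(BJ)/def2-TZVP amounts to 6.5 kcal/mol, the 3-chlorophenyl member's to 1.9 kcal/mol, so that the 3-chlorophenyl member lies 4.6 kcal/mol lower.

The difference, the 3-chlorophenyl member's reaction energy less the cyclopropyl member's, is what a formal exchange would cost or give: the 3-chlorophenyl member's reaction forwards together with the cyclopropyl member's backwards.

On going from B3LYP-D3(BJ)/def2-SVP to B3LYP-D3(BJ)/def2-TZVP the reaction energy of the cyclopropyl member shifts by +0.5 kcal/mol, the one of the 3-chlorophenyl member by +0.4 kcal/mol: the difference goes from -4.5 kcal/mol to -4.6 kcal/mol, a change of 0.1 kcal/mol.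

In this class, where 57 pairs of 46 reactions are counted, by size, reaction energies shift by 0.3 kcal/mol in the median and differences change by 0.2 kcal/mol; eight in ten differences change by no more than 0.8 kcal/mol; a lower member is named at B3LYP-D3(BJ)/def2-SVP in 50 pairs; at B3LYP-D3(BJ)/def2-TZVP that member stays lower in 46, gives way in none, and the call is too close in 4; this pair was itself counted.

If a further pair from the class is to be judged, no correction is applied: the difference at B3LYP-D3(BJ)/def2-SVP is taken over at B3LYP-D3(BJ)/def2-TZVP, and eight times out of ten that misses by 0.8 kcal/mol or less; the lower member stays the lower in 46 of 50 pairs that can be ranked; one reaction energy alone shifts by 0.3 kcal/mol in the median, more than the 0.2 kcal/mol of a difference but short of double; what is measured is the change of level, not the error of either level.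

In this pair the difference changes by 0.1 kcal/mol, within the rule's 0.8 kcal/mol; at B3LYP-D3(BJ)/def2-SVP as at B3LYP-D3(BJ)/def2-TZVP, the lower reaction energy belongs to the 3-chlorophenyl member.

How often such an estimate holds was counted on some computed cases of the class; for further cases it may hold less often.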